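How far along its path does the saddle point of this step lie, and does the step go with the others of its class?

Let us start with the drawing and with what it places on or next to the reacting atoms: `Fc1ccccc1[C:1]#[N+:9][S-:5].COC[C:6]#[CH:2]>>COC[c:6]1[s:5][n:9][c:1](-c2ccccc2F)[cH:2]1`. Take the left-hand molecule on its own, `Fc1ccccc1[C:1]#[N+:9][S-:5]`. C1 carries a phenyl ring, and that ring has a fluorine on the carbon next to the one joined to C1. C1 bears no hydrogen. C1 is joined to N9 by a triple bond, and N9 carries a formal positive charge. S5 is bonded to N9 and to nothing else, and it carries a formal negative charge. Now take the other molecule, `COC[C:6]#[CH:2]`. C2 is the terminal carbon of its triple bond and bears one hydrogen. C6, at the other end of that triple bond, bears a methoxymethyl group: a methylene group joined through an oxygen to a methyl group.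

The step drawn here, read from left to right, is a 1,3-dipolar cycloaddition of a nitrile sulfide to an alkyne.

Now let us follow the atoms into the product, `COC[c:6]1[s:5][n:9][c:1](-c2ccccc2F)[cH:2]1`. The reacting atoms are C1, N9, S5, C2 and C6. Two bonds form, and each joins one reactant to the other: C1-C2 is a new bond between the carbon with the phenyl ring and the terminal carbon of the alkyne, and S5-C6 is a new bond between the sulfur and the carbon with the methoxymethyl group. No bond breaks in the step as drawn. C1-N9 and C2-C6 are each a triple bond on the left of the arrow and a ring bond on the right.

The product holds a five-membered ring of one sulfur, one nitrogen and three carbons. Going round it from S5, we pass N9, C1, C2 and C6, and then return to S5. The fluorinated phenyl ring stays on C1, which is bonded to N9 in the ring. The methoxymethyl group stays on C6, which is bonded to S5 in the ring. C2 lies between C1 and C6 and keeps its hydrogen. The formal charges on N9 and S5 are absent from the drawing of the product.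

How far a bond has come means the share that it has made of its change in Wiberg bond order between the path's two ends; energies are electronic, at B3LYP-D3(BJ)/def2-SVP, in the gas phase, counted from the complex of the two partners. 15.1 kcal/mol is the barrier, -69.4 kcal/mol the reaction energy. The saddle point has C1-C2 at 2.26 Å (bond order 0.24) and S5-C6 at 2.78 Å (bond order 0.20). The 205 steps of its class, computed alike, have a median of 18% for how far the two forming bonds have come at the saddle point, and eight of ten lie between 16% and 20%; here it is 18% on the mean: this step lies inside that span. Up to a reaction energy of -75.4 kcal/mol, their median, these steps make up the more downhill half, with saddle points at a median of 17%; the other half at 19%: in this class the bonds have come less far at the saddle points of the more downhill steps; this step is of the less downhill half. Beside two other classes computed alike, from the most downhill on, each with its median reaction energy and the median of how far the bonds have come at its saddle points: this step's class, 205 steps: -75.4 kcal/mol, 18%; a [2+2] cycloaddition of two ketenes to a cyclobutane-1,3-dione, 68 steps: -27.8 kcal/mol, 39%; a [1,7]-sigmatropic hydrogen shift, 67 steps: -3.7 kcal/mol, 49%. In this step's class the bonds have come within 2 points of the class's median in eight of ten or more of the steps: so much to allow for on a next step of the class; less far the more downhill that next step is. B3LYP-D3(BJ)/def2-SVP puts this step's reaction energy too high: on the same geometries ωB97M-V/def2-TZVP gives -78.7 kcal/mol. At ωB97M-V/def2-TZVP the median reaction energy for this step's class would be about -83 kcal/mol in place of -75.4 kcal/mol.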